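`CO[B:3](OC)[CH2:7][C:9](c1cccc([N+](=O)[O-])c1)=[O:6]`

Boron B3 carries two methoxy groups and is bonded to the methylene carbon C7, and C7 is bonded to the carbonyl carbon C9, whose oxygen is O6. C9 also carries a ring, the one thing that differs between the two molecules: `CO[B:3](OC)[CH2:7][C:9](c1cccc([N+](=O)[O-])c1)=[O:6]` is the 3-nitrophenyl member and `CO[B:3](OC)[CH2:7][C:9](c1ccco1)=[O:6]` is the 2-furyl member.

What happens to them? The step is drawn as `CO[B:3](OC)[CH2:7][C:9](c1cccc([N+](=O)[O-])c1)=[O:6]>>CO[B:3](OC)[O:6][C:9](c1cccc([N+](=O)[O-])c1)=[CH2:7]`. B3-O6 forms and B3-C7 breaks. C7-C9 gains double-bond character and C9-O6 drops to a single bond. The varied ring stands on C9, next to C7 and O6, the two atoms between which boron moves.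

What should the ring do? The forecaster reasoned that O6 would have to share a lone pair with the empty orbital on boron. The forecaster expected the 2-furyl ring to push density into the carbonyl and make O6 a better donor. The nitro group of the 3-nitrophenyl ring should pull density away and leave O6 a poorer donor. The forecaster expected the 2-furyl member to have the lower barrier, and it reasoned that the ring's place one bond from the reacting atoms would limit the gap.

The setting, unless another is named: electronic energy, ωB97M-V/def2-TZVP//B3LYP-D3(BJ)/def2-SVP, the gas phase, with a barrier measured from the minimum at the reactant end of the path. On the order of the two members, the blind forecast that the 2-furyl member would have the lower barrier holds: the barrier in electronic energy above the minimum at the reactant end of the path at ωB97M-V/def2-TZVP//B3LYP-D3(BJ)/def2-SVP in the gas phase for the 3-nitrophenyl member, 27.5 kcal/mol, is higher than that for the 2-furyl member, 24.4 kcal/mol. The blind forecast of 1.5 kcal/mol for the gap by which the 2-furyl member would lie below the other, both barriers taken in electronic energy above the minimum at the reactant end of the path at ωB97M-V/def2-TZVP//B3LYP-D3(BJ)/def2-SVP in the gas phase, came out 1.6 kcal/mol too small, which counts as a hit. From one member to the other, the barrier in electronic energy above the minimum at the reactant end of the path at ωB97M-V/def2-TZVP//B3LYP-D3(BJ)/def2-SVP in the gas phase of the 3-nitrophenyl member lies 3.1 kcal/mol above that of the 2-furyl member.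

How far have the bonds come at each transition state? By bond order is meant the Wiberg bond order in the IAO basis, at B3LYP-D3(BJ)/def2-SVP. The two members are about the same in the mean share of their change in bond order that the two forming and breaking bonds have made and the share of its change in bond order that B3-O6 has made, all at the transition state. The bond that boron leaves is the next question. The share of its change in bond order that B3-C7 has made at the transition state of the 3-nitrophenyl member, 46%, is larger than that at the transition state of the 2-furyl member, 38%. For the 2-furyl member taken alone, at the transition state of the 2-furyl member, B3-O6 is further along than B3-C7.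

How evenly do the two bonds change? The synchronicity at the transition state of the 3-nitrophenyl member, 0.87, is larger than that at the transition state of the 2-furyl member, 0.78.

Where does the saddle point stand on the path? The transition state is central in both members.

Where does the step end? The reaction energy in electronic energy between the minima at the two ends of the path at ωB97M-V/def2-TZVP//B3LYP-D3(BJ)/def2-SVP in the gas phase for the 2-furyl member, -8.7 kcal/mol, and that for the 3-nitrophenyl member, -8.9 kcal/mol, are about the same.

One further pair of barriers remains. The 2-furyl member shows a 25.6 kcal/mol barrier in electronic energy above the minimum at the reactant end of the path at B3LYP-D3(BJ)/def2-SVP in the gas phase for the 2-furyl member. The 3-nitrophenyl member shows a 30.3 kcal/mol barrier in electronic energy above the minimum at the reactant end of the path at B3LYP-D3(BJ)/def2-SVP in the gas phase for the 3-nitrophenyl member.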